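`C[N-:1][N+:4]#[C:5]C(F)(F)F.COB(OC)[CH:3]=[CH2:7]`

This case is best taken up from the drawing itself. One molecule carries a methyl group on N1, the nitrogen with the formal negative charge, and N1 is bonded to N4, which bears the formal positive charge. N4 is joined by a triple bond to C5, and C5 carries the trifluoromethyl group. The other molecule is an alkene: C3 bears a boron atom with two methoxy groups, and C7 is a methylene end.

Drawn with labels, the step is `C[N-:1][N+:4]#[C:5]C(F)(F)F.COB(OC)[CH:3]=[CH2:7]>>COB(OC)[C@@H:3]1[N:1](C)[N:4]=[C:5](C(F)(F)F)[CH2:7]1`.

The step drawn here, read from left to right, is a 1,3-dipolar cycloaddition of a nitrile imine to an alkene.

Two bonds form, C5-C7 and N1-C3. Each joins an atom of one molecule to an atom of the other, so the carbon with the trifluoromethyl group becomes bonded to the methylene end, and the nitrogen with the methyl group to the carbon with the boron atom. The product holds a ring of five atoms. In that ring the boron group stands on C3, beside N1, the methyl group stays on N1, and the trifluoromethyl group stays on C5. C7-C3 drops to a single bond. C5-N4 is drawn as a triple bond on the left and as a double bond on the right. No formal charges remain in the product as drawn.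

The rest is a matter for the calculation, which traces these changes along one path. By bond order is meant the Wiberg bond order in the IAO basis. Unless something else is named, an energy here is an electronic energy at B3LYP-D3(BJ)/def2-SVP in the gas phase and a barrier is counted from the complex of the two partners.

The distances to watch are those between C5 and C7 and between N1 and C3. At 1% of the stretch of the path in which the bonds change, the electronic energy at B3LYP-D3(BJ)/def2-SVP in the gas phase is 1.8 kcal/mol above the complex of the two partners, with C5-C7 at 2.67 Å (bond order 0.08), N1-C3 at 2.74 Å (0.05).

Where does the transition state lie on this stretch? The transition state is reached at 23% of the stretch of the path in which the bonds change.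

How far along are the bond changes, taken as a whole, at the transition state? Judged by how far the bond changes have come at the transition state, 16% on average (under 40% early, over 60% late), the transition state is early; the per cent of the stretch says where it lies on the way, which is another measure.

How high does it stand? The calculation gives a 2.9 kcal/mol barrier in electronic energy above the complex of the two partners at B3LYP-D3(BJ)/def2-SVP in the gas phase. Beside it stands a 5.9 kcal/mol barrier in electronic energy above the complex of the two partners at ωB97M-V/def2-TZVP//B3LYP-D3(BJ)/def2-SVP in the gas phase. The path has a single stage.

Now return to C5-C7 and N1-C3, the two new bonds. At 75% of the stretch of the path in which the bonds change, the electronic energy at B3LYP-D3(BJ)/def2-SVP in the gas phase is 27.0 kcal/mol below the complex of the two partners, with C5-C7 at 1.63 Å (bond order 0.91), N1-C3 at 2.02 Å (0.64).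

The path goes on beyond the point at 75% of that stretch: the energy there is still 35.8 kcal/mol above the minimum at the product end of the path. The step as a whole comes out with a -62.8 kcal/mol reaction energy in electronic energy between the minima at the two ends of the path at B3LYP-D3(BJ)/def2-SVP in the gas phase.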